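`C[C:3](C)=[N:8][C@@H:2](C)[N:1](C)N`

Question: how high is the barrier for moving the hydrazine nitrogen N1 from C2 to C3 in `C[C:3](C)=[N:8][C@@H:2](C)[N:1](C)N`, and how does that number depend on the level of theory?

Answer. At the saddle point the reacting atoms N1, C2, N8 and C3 form a ring of four atoms, and every bond that changes lies in it. The labelled reaction is `C[C:3](C)=[N:8][C@@H:2](C)[N:1](C)N>>C[C:3](C)(/[N:8]=[CH:2]/C)[N:1](C)N`. In the reactant, N1 carries a methyl group and an amino group and is bonded to C2, the carbon that also holds one methyl group, one hydrogen and the imine nitrogen N8. N8 is doubly bonded to C3, which bears two methyl groups. In the product `C/[CH:2]=[N:8]/[C:3](C)(C)[N:1](C)N` the pattern is turned round. N1-C3 forms, C2-N1 breaks, C3-N8 drops to a single bond, and C2-N8 rises to a double bond. N8 stays bonded to both carbons throughout, so the amino substituent simply changes sides across the carbon-nitrogen-carbon unit, and an imine with an aminal-type carbon next to it stands on each side of the arrow.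

Two things are open. How high is the barrier at the level where the structures were optimised? What do the other levels give as single points on those same structures?

The convention comes before any number: energies are given in electronic energy at B3LYP-D3(BJ)/def2-SVP in the gas phase, unless something else is named, and a barrier is counted from the minimum at the reactant end of the path. For the saddle point and its two minima, the optimisation yields a 56.4 kcal/mol barrier in electronic energy above the minimum at the reactant end of the path at B3LYP-D3(BJ)/def2-SVP in the gas phase. The two ends of the path are separated by a reaction energy of 1.2 kcal/mol in electronic energy between the minima at the two ends of the path at B3LYP-D3(BJ)/def2-SVP in the gas phase.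

Now the same method with its dispersion term left out. The single points give a 58.7 kcal/mol barrier in electronic energy above the minimum at the reactant end of the path at B3LYP/def2-SVP//B3LYP-D3(BJ)/def2-SVP in the gas phase, beside a reaction energy of 1.8 kcal/mol in electronic energy between the minima at the two ends of the path at B3LYP/def2-SVP//B3LYP-D3(BJ)/def2-SVP in the gas phase. As for the term itself, at B3LYP-D3(BJ)/def2-SVP, in electronic energy, the D3(BJ) dispersion term lowers the barrier, counted from the minimum at the reactant end of the path, by 2.4 kcal/mol.

Next come the two levels with the triple-zeta basis set. One of them returns a 54.1 kcal/mol barrier in electronic energy above the minimum at the reactant end of the path at M06-2X/def2-TZVP//B3LYP-D3(BJ)/def2-SVP in the gas phase, and with it a reaction energy of 0.2 kcal/mol in electronic energy between the minima at the two ends of the path at M06-2X/def2-TZVP//B3LYP-D3(BJ)/def2-SVP in the gas phase. Against the geometry's own level, going from B3LYP-D3(BJ)/def2-SVP to M06-2X/def2-TZVP//B3LYP-D3(BJ)/def2-SVP, in electronic energy in the gas phase, lowers the barrier, counted from the minimum at the reactant end of the path, by 2.3 kcal/mol.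

The remaining level leaves a 53.5 kcal/mol barrier in electronic energy above the minimum at the reactant end of the path at ωB97M-V/def2-TZVP//B3LYP-D3(BJ)/def2-SVP in the gas phase, along with a reaction energy of 0.4 kcal/mol in electronic energy between the minima at the two ends of the path at ωB97M-V/def2-TZVP//B3LYP-D3(BJ)/def2-SVP in the gas phase. Set against the starting value, going from B3LYP-D3(BJ)/def2-SVP to ωB97M-V/def2-TZVP//B3LYP-D3(BJ)/def2-SVP, in electronic energy in the gas phase, lowers the barrier, counted from the minimum at the reactant end of the path, by 2.9 kcal/mol.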